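`C[C:3](C)=[N:1][NH:9][NH:4][OH:8]>>C[C:3](C)(/[N:1]=[NH+:9]\[NH-:4])[OH:8]`

Which atoms of the chain from the imine carbon to the hydroxyl oxygen become more negative than any other on the way to the transition state?

The reactant `C[C:3](C)=[N:1][NH:9][NH:4][OH:8]` is drawn as an acetone hydrazone whose chain of three nitrogens ends in a hydroxyl group. The product `C[C:3](C)(/[N:1]=[NH+:9]\[NH-:4])[OH:8]` bears that hydroxyl group on the former imine carbon. One bond forms, C3-O8, and one bond breaks, N4-O8, in a ring of five reacting atoms.

In e, and in the order reactant end of the path, transition state, product end, the labelled atoms bear these IAO charges, at B3LYP-D3(BJ)/def2-SVP: N4 -0.13, -0.18, -0.49; O8 -0.49, -0.65, -0.56; C3 0.13, 0.28, 0.33; N1 -0.19, -0.37, -0.30; N9 -0.16, 0.06, 0.16.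

N1 is the imine nitrogen next to the carbon with the two methyl groups, and O8 is the oxygen of the migrating hydroxyl group; in the calculation, on the way to the transition state N1 and O8 have become more negative by 0.18 e and 0.16 e: the two largest such shifts among the labelled atoms.

N9 is the middle nitrogen of the chain, drawn with one hydrogen on both sides and with a formal positive charge in the product; the computed charges show that on the way to the transition state N9 has become more positive by 0.22 e: the largest such shift among the labelled atoms.

Again reactant end, transition state, product end of the path: the Wiberg orders (IAO basis, at B3LYP-D3(BJ)/def2-SVP) of the bonds that change: C3-O8 0.01, 0.37, 0.98; N4-O8 0.95, 0.38, 0.05; N4-N9 1.06, 1.54, 1.37; C3-N1 1.81, 1.48, 0.94; N9-N1 1.09, 1.05, 1.51.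

O8 is held by nitrogen N4 in the reactant and by carbon C3 in the product, and at the transition state N4-O8, which breaks, has gone through 63% of its change in bond order, the most among the bonds that form or break, and C3-O8, which forms, through 37%, the least.

In the mode that belongs to the single imaginary frequency of 481i cm-1 at the transition state, C3-O8 has the largest share of the stretching of the two forming and breaking bonds: 66%.

The Wiberg orders of an atom's own changing bonds, summed at the reactant end of the path, then at the transition state, then at the product end: N1 (C3-N1 and N9-N1): 2.90, 2.53, 2.45, with a value at the transition state that is neither its lowest nor its highest by as much as 0.10; O8 (C3-O8 and N4-O8): 0.96, 0.75, 1.03, with its lowest value at the transition state; N9 (N4-N9 and N9-N1): 2.15, 2.59, 2.88, with a value at the transition state that is neither its lowest nor its highest by as much as 0.10.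

For this passage of the hydroxyl group from N4 to C3 the calculation gives a barrier in electronic energy above the minimum at the reactant end of the path at ωB97M-V/def2-TZVP//B3LYP-D3(BJ)/def2-SVP in the gas phase that comes to 50.9 kcal/mol.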